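`[CH:3]#[N+:8][NH-:1].CC(=O)[C:4](C)=[CH2:7]`

Student: In this cycloaddition, how do I follow the two new bonds along the path, and where does the top of the barrier sit?

Start with the ring of five atoms in which everything happens: N1, N8, C3, C7 and C4. Three of them come from `[CH:3]#[N+:8][NH-:1]`, where C3 is the carbon end, N8 the central nitrogen with the formal positive charge, and N1 the nitrogen end that bears a hydrogen and the formal negative charge. The other two come from `CC(=O)[C:4](C)=[CH2:7]`: C7 is the methylene end of the alkene, and C4 is the carbon that carries both the methyl group and the acetyl group. The product is `CC(=O)[C@@:4]1(C)[NH:1][N:8]=[CH:3][CH2:7]1`, and the whole change is `[CH:3]#[N+:8][NH-:1].CC(=O)[C:4](C)=[CH2:7]>>CC(=O)[C@@:4]1(C)[NH:1][N:8]=[CH:3][CH2:7]1`.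

Read the bonds off the drawings. C3-C7 forms and N1-C4 forms, and these two close the ring. C7-C4 drops to a single bond. C3-N8, drawn triple in the reactant, is a double bond in the product. In the transition state, the carbonyl of the acetyl group is s-cis to the reacting C7-C4 double bond.

Three things are open. How high is the barrier? Where on the path does the transition state lie? Do the two new bonds grow together, or one after the other?

Two conventions are needed to walk the path. On the quantities that describe the bonds, the charges are IAO charges and the bond orders are of Wiberg's kind, in the IAO basis. On the energies, what follows is electronic energy at B3LYP-D3(BJ)/def2-SVP in the gas phase wherever nothing else is named, with each barrier counted from the complex of the two partners.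

Now go to the reactant end and look at the two gaps that have to close, carbon to carbon and nitrogen to carbon. 3% into the stretch of the path in which the bonds change, the electronic energy at B3LYP-D3(BJ)/def2-SVP in the gas phase stands at 2.8 kcal/mol above the complex of the two partners; C3-C7 is 2.63 Å long (bond order 0.08), N1-C4 is 2.80 Å long (0.04).

Next, look for the top of the energy profile. According to the calculation, the transition state comes at 27% of the stretch of the path in which the bonds change. The climb to that point is a barrier in electronic energy above the complex of the two partners at B3LYP-D3(BJ)/def2-SVP in the gas phase that comes to 6.1 kcal/mol. A single-point energy on the same geometries yields a barrier in electronic energy above the complex of the two partners at ωB97M-V/def2-TZVP//B3LYP-D3(BJ)/def2-SVP in the gas phase that comes to 8.6 kcal/mol.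

Move on past the top, to the middle of the stretch, and look again at the same two distances and their bond orders, and at the sign of the energy. 50% into the stretch of the path in which the bonds change, the electronic energy at B3LYP-D3(BJ)/def2-SVP in the gas phase stands at 4.5 kcal/mol below the complex of the two partners; C3-C7 is 1.82 Å long (bond order 0.73), N1-C4 is 2.41 Å long (0.37).

That leaves the question of the sequence, which is best put as where each new bond passes the midpoint of its own change. In the computed path, C3-C7 reaches half of its change at 39% of the stretch of the path in which the bonds change. For the other bond, N1-C4 reaches half of its change at 62% of that stretch. As for the order of the two, along the path N1-C4 lags behind C3-C7.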